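`CC(C)/[N:5]=[CH:2]/[O:9][C:1](C)=O>>CC(C)[N:5]([C:1](C)=O)[CH:2]=[O:9]`

`C[C:1](=O)[O:9]/[CH:2]=[N:5]/c1ccc(Cl)cc1>>C[C:1](=O)[N:5](c1ccc(Cl)cc1)[CH:2]=[O:9]`

The pair shown is made of two reactions of a single class: each time, from left to right as drawn, a Mumm rearrangement.

Same in both reactions: one molecule stands on each side, and the same four atoms carry the change, N5, C2, O9 and C1. Left-hand side, both members: N5 is double-bonded to C2, C2 is single-bonded to O9, and O9 carries the acetyl group through C1. Right-hand side, both members: N5 carries that acetyl group through C1 and is single-bonded to C2, and C2 is double-bonded to O9, which makes a formyl group on N5. New on the right: the N5-C1 bond forms. Gone from the left: the O9-C1 bond breaks. C2-O9 rises to a double bond, and C2-N5 drops to a single bond. The one changed group is the substituent on N5. In the isopropyl member it is an isopropyl group, bonded through its central carbon. In the 4-chlorophenyl member it is a 4-chlorophenyl group, bonded through a ring carbon, with the chlorine para to that carbon. On both sides this group sits directly on N5, an atom whose bonds change.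

The same structures, those optimised at B3LYP-D3(BJ)/def2-SVP, are used at both levels; a reaction energy is, for both members, the difference between the reactant and the product, each at its lowest located minimum, left-hand side subtracted from right-hand side; neither the kind of energy nor the medium changes: each number is an electronic reaction energy in the gas phase; a difference of 1.0 kcal/mol or less is too close to call; above that, the lower reaction energy is the more negative or less positive one.

The isopropyl member's reaction energy at M06-2X/def2-TZVP amounts to -13.2 kcal/mol, the 4-chlorophenyl member's to -10.2 kcal/mol; the two differ by 3.0 kcal/mol, with the isopropyl member the lower.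

At ωB97M-V/def2-TZVP the reaction energy of the isopropyl member is -13.5 kcal/mol and that of the 4-chlorophenyl member -11.6 kcal/mol; the isopropyl member's reaction energy is the lower of the two, by 1.9 kcal/mol.

Run the 4-chlorophenyl member's reaction forwards and the isopropyl member's backwards, on paper: the energy of that exchange is the 4-chlorophenyl member's reaction energy less the isopropyl member's.

On going from M06-2X/def2-TZVP to ωB97M-V/def2-TZVP the reaction energy of the isopropyl member shifts by -0.3 kcal/mol, the one of the 4-chlorophenyl member by -1.4 kcal/mol; the difference between the two changes by 1.1 kcal/mol, from +3.0 kcal/mol to +1.9 kcal/mol.

From 117 reactions of this class 141 pairs were formed and counted: by size, reaction energies shift by 0.3 kcal/mol in the median and differences change by 0.2 kcal/mol; eight in ten differences change by no more than 0.9 kcal/mol; 108 pairs can be ranked at M06-2X/def2-TZVP, and at ωB97M-V/def2-TZVP the ranking is unchanged in 105, reversed in none and lost, as too close, in 3; the pairs counted for the class include this pair.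

If a pair is a new one of this class, no correction is applied: the difference at M06-2X/def2-TZVP is taken over at ωB97M-V/def2-TZVP, and eight times out of ten that misses by 0.9 kcal/mol or less; the ranking is kept in 105 of 108 ranked pairs; one reaction energy alone shifts by 0.3 kcal/mol in the median, more than the 0.2 kcal/mol of a difference but short of double; agreement between the two settings is counted; the accuracy of either level is a separate matter.

This pair: a change of 1.1 kcal/mol in the difference, outside the 0.9 kcal/mol that covers eight pairs in ten; the ranking is the same both times: the isopropyl member lies lower at M06-2X/def2-TZVP and at ωB97M-V/def2-TZVP.

How often such an estimate holds was counted on some computed cases of the class; for further cases it may hold less often.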